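What happens to the atoms of this tetrazole in this step, and how high is its barrier?

Start with the groups on the reacting atoms in the reaction as drawn, `c1ccc(-[c:1]2[n:4][n:9][n:7](-c3cccnc3)[n:3]2)cc1>>c1ccc([C:1]#[N+:3][N-:7]c2cccnc2)cc1.[N:4]#[N:9]`: a phenyl ring sits on C1 and a pyridine ring sits on N7. The step drawn here, read from left to right, is a loss of dinitrogen from a 2,5-disubstituted tetrazole to a nitrile imine.

The ring of the reactant has five atoms, one carbon and four nitrogens. Walk round it from the carbon: C1, N4, N9, N7, N3, and back to C1. C1 bears the phenyl ring and has N3 and N4 as its ring neighbours. N7 bears the pyridine ring and has N3 and N9 as its ring neighbours. The pyridine ring is joined to N7 through a carbon with one further carbon between it and the pyridine nitrogen. N3, N4 and N9 bear no substituent, and the reactant as drawn carries no formal charge.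

Two bonds break: C1-N4 and N7-N9. The ring is therefore opened at two places and falls into two molecules: N4 and N9 make up one, and C1, N3 and N7 stay in the other with their groups. N3 remains bonded to both C1 and N7. Neither the phenyl ring nor the pyridine ring has a bond that changes as drawn.

In the products, N4 and N9 are joined by a triple bond and bear nothing else. In the open chain, C1 bears the phenyl ring and a triple bond to N3, N3 carries a formal positive charge, and N7 carries a formal negative charge beside its pyridine ring.

On geometries from B3LYP-D3(BJ)/def2-SVP throughout: electronic energies in the gas phase, with barriers from the reactant at its lowest located minimum. At M06-2X/def2-TZVP this step's barrier is 44.0 kcal/mol, at ωB97M-V/def2-TZVP 45.9 kcal/mol: a move by +1.9 kcal/mol. Eight of ten of the 171 steps of its class computed alike show a move between +0.7 kcal/mol and +1.8 kcal/mol, with a median of +1.3 kcal/mol: this step lies over the upper end of that span. In eight of ten or more of these steps the class's median, added to the barrier at M06-2X/def2-TZVP, gave the barrier at ωB97M-V/def2-TZVP to within 0.6 kcal/mol: on a next step of the class computed alike allow for that much. For this step too the sum came within the allowance: 45.3 kcal/mol, 0.6 kcal/mol from its barrier at ωB97M-V/def2-TZVP; that allowance is the span's longer side: a step can lie beyond the nearer end of the span and within the allowance; taken as it is, the barrier at M06-2X/def2-TZVP misses that at ωB97M-V/def2-TZVP by 1.9 kcal/mol; this step is itself among the 171 steps counted.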